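I take the step as drawn: `[CH2:8]=[NH+:6][CH2-:5].FC(F)[C:1]#[CH:4]>>FC(F)[C:1]1=[CH:4][CH2:8][NH:6][CH2:5]1`. The forecaster thought that the two new bonds would be unequal in length at the saddle point. I hold on to that thought and read the drawing for myself.

The step drawn here, read from left to right, is a 1,3-dipolar cycloaddition of an azomethine ylide to an alkyne.

To keep the two molecules apart, partner A is `[CH2:8]=[NH+:6][CH2-:5]`, which bears C5, N6 and C8, and partner B is `[CH:4]#[C:1]C(F)F`, which bears C1 and C4. I go through partner A atom by atom. It is a chain of three heavy atoms. C8 is a methylene end, double-bonded to N6. N6 carries a hydrogen and a formal positive charge. C5 is the other end, a methylene group with a formal negative charge. Now partner B. Its triple bond joins C1 and C4. C1 bears the difluoromethyl group. C4 bears a hydrogen.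

Next, the product. Two bonds form, C8-C4 and C5-C1. The ring holds five atoms: C1, C4, C8, N6 and C5. C8-N6 drops to a single bond. C4-C1 drops to a double bond. The formal charges are gone. That settles what must happen. How it happens is the next question, and here I start with the forecast.

The forecaster pictured partner A as a very high-lying dipole with two nearly equivalent carbon ends. The forecaster argued that the difluoromethyl group on C1 would pull down the empty orbital of partner B. That group should also polarize the triple bond and put the larger orbital coefficient on C4. The forecaster reasoned that electrons would flow mainly from partner A into partner B. The better contact should then be made at C4. The forecaster expected C8-C4 to be the shorter of the two forming bonds at the saddle point. It expected C5-C1 to stay longer, because C1 should bear the developing negative charge. The forecaster argued that an electron-rich dipole and a strongly exothermic ring closure should make the step intrinsically fast. The forecaster reasoned that the withdrawing group should bring the barrier down further. The forecaster judged that both forming bonds would still be long and that the transition state would be early.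

I turn to the calculation now. I take one item at a time and commit to each before moving on.

Energies first: here the level is ωB97M-V/def2-TZVP//B3LYP-D3(BJ)/def2-SVP in the gas phase, energies are told in electronic energy and a barrier is measured from the separated molecules, save where something else is named. The overall balance of the step is a reaction energy of -93.6 kcal/mol in electronic energy between the separate, relaxed molecules of the two sides at ωB97M-V/def2-TZVP//B3LYP-D3(BJ)/def2-SVP in the gas phase. That fixes the two ends of the path. Now I need the top of the path. The climb to the saddle point comes out as a 1.1 kcal/mol barrier in electronic energy above the complex of the two partners at ωB97M-V/def2-TZVP//B3LYP-D3(BJ)/def2-SVP in the gas phase. Starting again from the two partners at a distance, I get a -3.6 kcal/mol barrier in electronic energy above the separated molecules at ωB97M-V/def2-TZVP//B3LYP-D3(BJ)/def2-SVP in the gas phase. The blind forecast of 5.5 kcal/mol for the barrier in electronic energy above the separated molecules at ωB97M-V/def2-TZVP//B3LYP-D3(BJ)/def2-SVP in the gas phase turned out 9.1 kcal/mol too high.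

Counted from the separated molecules this barrier is negative: the two first bind to a complex 4.7 kcal/mol below them, and the saddle point still lies below where they started.

The energies are done. I look at the orbitals of the two partners next. In the calculation, the gap from the HOMO of partner A to the LUMO of partner B at B3LYP-D3(BJ)/def2-SVP, 4.2 eV, is smaller than the gap from the HOMO of partner B to the LUMO of partner A at B3LYP-D3(BJ)/def2-SVP, 8.6 eV.

Now the geometry, one bond at a time. I begin with the bond at C4, the end of partner B that carries the hydrogen. The optimised transition state has C8-C4 measuring 2.61 Å at the transition state. The forecast of 2.20 Å for C8-C4 turned out 0.41 Å too short.

Then I go to C1, the carbon with the difluoromethyl group. Here I find C5-C1 measuring 2.60 Å. The forecast of 2.40 Å for C5-C1 turned out 0.20 Å too short.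

I need a scale for those distances. The finished ring gives one, with C8-C4 measuring 1.51 Å at the product end of the path and C5-C1 measuring 1.52 Å.

A distance is one measure of a bond. I want a second measure of the same bonds, and the charges are IAO charges and the bond orders are of Wiberg's kind, in the IAO basis, at B3LYP-D3(BJ)/def2-SVP. The new bonds show a bond order of 0.17 for C8-C4 at the transition state and a bond order of 0.15 for C5-C1. The bonds already present in the partners show a bond order of 2.70 for C4-C1, a bond order of 1.38 for C8-N6 and a bond order of 1.38 for N6-C5.

Now I put the two new bonds on a scale from start to finish. On that scale, C8-C4 stands at 16% of its change in bond order, and C5-C1 stands at 14% of its change in bond order. The two forming bonds have made 15% of their change in bond order on average. The pair has a synchronicity of 0.94 at the transition state. C8-C4 and C5-C1 are about equally far along at the transition state.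

One question remains. As to the look of the transition state, the blind forecast that the transition state would be early holds: the transition state is early.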